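In `C/[CH:1]=[C:7](C)/[N:8]=[C:6](/N)O>>C[CH:1]1[N:8]2[C:6](N)(O)[C:7]21C` the bonds to be made are C6-C7 and C1-N8, and the bonds to be reduced in order are C7-C1 and C6-N8. A carbon-carbon bond forms, a carbon-nitrogen bond forms, a carbon-carbon double bond becomes a single bond and a carbon-nitrogen double bond becomes a single bond: this step and the other members of its class, steps that start from one molecule, taken from a public data set and computed anew, share this pattern of bonds. In the steps of one class the same bonds change and the same ones share an atom; the members have at most 9 non-hydrogen atoms.

The reactant is a neutral open-chain azadiene. Its backbone runs C1, C7, N8, C6, with a carbon-carbon double bond at one end, a carbon-nitrogen double bond at the other, and a single bond joining C7 to N8 in the middle. C1 carries a methyl group and one hydrogen, and C7 carries a methyl group. N8 has only its two chain neighbours and bears no hydrogen. C6 carries an amino group and a hydroxyl group. The product is a bicycle of two three-membered rings, one made of C1, C7 and N8 and the other of C6, C7 and N8, and the two rings share C7 and N8. In it, C7 bears C1, C6, N8 and its methyl group, and N8 bears the three carbons C1, C6 and C7. C6 bears N8, C7, the amino group and the hydroxyl group, and C1 bears N8, C7, the methyl group and the hydrogen.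

On geometries from B3LYP-D3(BJ)/def2-SVP throughout: electronic energies in the gas phase, with barriers from the minimum at the reactant end of the path. At B3LYP-D3(BJ)/def2-SVP this step's barrier is 73.1 kcal/mol, at ωB97M-V/def2-TZVP 70.5 kcal/mol: a move by -2.6 kcal/mol. Among the 91 steps of its class computed alike the median move is -2.8 kcal/mol; between -6.6 kcal/mol and +1.3 kcal/mol lie eight of ten: this step lies inside that span. The class moves by -2.8 kcal/mol in the median, by less than its allowance; on a single step the median may help or not; the barrier at ωB97M-V/def2-TZVP of a next step computed alike is estimated by its barrier at B3LYP-D3(BJ)/def2-SVP with the class's median added, give or take 4.1 kcal/mol: in the class itself that held for eight of ten or more of the steps. 2.6 kcal/mol is this step's miss with nothing added, 0.2 kcal/mol its miss with the median added (73.1 kcal/mol gives 70.3 kcal/mol, against 70.5 kcal/mol at ωB97M-V/def2-TZVP); the second is within the allowance. This step is one of the 91 steps counted.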